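In `C[C:6]([O:3][C@H:9](OC(F)(F)F)[CH:8]=[CH2:7])=[CH2:2]` the oxygen O3 links two unsaturated pieces. On one side it is bonded to C6, which carries a methyl group and a double bond to the methylene end C2. On the other side it is bonded to C9, which bears a trifluoromethoxy group and the vinyl group made of C8 and C7.

Which bonds must change to reach `C[C:6](=[O:3])[CH2:2][CH2:7]/[CH:8]=[CH:9]\OC(F)(F)F`? C2-C7 forms and O3-C9 breaks. C6-O3 rises to a double bond, giving a ketone, and C9-C8 rises to a double bond that keeps the trifluoromethoxy group on C9. C2-C6 drops to a single bond, and C8-C7 drops to a single bond.

What shape does the saddle point take? The reacting atoms C2, C6, O3, C9, C8 and C7 form a ring of six atoms there, a chair. The saddle point and the minima on both sides were optimised at B3LYP-D3(BJ)/def2-SVP in the gas phase; each further level is a single point on those geometries.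

How high is the barrier at the geometry's own level? From here on, energies are given in electronic energy at B3LYP-D3(BJ)/def2-SVP in the gas phase, unless something else is named, and a barrier is counted from the reactant at its lowest located minimum. The climb to the chair comes out as a barrier in electronic energy above the reactant at its lowest located minimum at B3LYP-D3(BJ)/def2-SVP in the gas phase that comes to 28.5 kcal/mol. For the whole step the same calculation yields a reaction energy of -18.5 kcal/mol in electronic energy between the separate, relaxed molecules of the two sides at B3LYP-D3(BJ)/def2-SVP in the gas phase.

What does the plain hybrid with the Pople basis set give? The single points yield a barrier in electronic energy above the reactant at its lowest located minimum at B3LYP/6-31G(d)//B3LYP-D3(BJ)/def2-SVP in the gas phase that comes to 30.4 kcal/mol. Set against B3LYP-D3(BJ)/def2-SVP, B3LYP/6-31G(d)//B3LYP-D3(BJ)/def2-SVP raises the barrier, counted from the reactant at its lowest located minimum, by 2.0 kcal/mol, both in electronic energy in the gas phase. The two sides are separated by a reaction energy of -19.2 kcal/mol in electronic energy between the separate, relaxed molecules of the two sides at B3LYP/6-31G(d)//B3LYP-D3(BJ)/def2-SVP in the gas phase.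

What comes with the triple-zeta basis set, beginning with the Minnesota level? Here the result is a barrier in electronic energy above the reactant at its lowest located minimum at M06-2X/def2-TZVP//B3LYP-D3(BJ)/def2-SVP in the gas phase that comes to 34.6 kcal/mol, beside a reaction energy of -16.9 kcal/mol in electronic energy between the separate, relaxed molecules of the two sides at M06-2X/def2-TZVP//B3LYP-D3(BJ)/def2-SVP in the gas phase. Set against B3LYP-D3(BJ)/def2-SVP, M06-2X/def2-TZVP//B3LYP-D3(BJ)/def2-SVP raises the barrier, counted from the reactant at its lowest located minimum, by 6.1 kcal/mol, both in electronic energy in the gas phase.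

And the two range-separated levels? One of them has a barrier in electronic energy above the reactant at its lowest located minimum at ωB97X-D/def2-TZVP//B3LYP-D3(BJ)/def2-SVP in the gas phase that comes to 34.2 kcal/mol, with a reaction energy of -20.6 kcal/mol in electronic energy between the separate, relaxed molecules of the two sides at ωB97X-D/def2-TZVP//B3LYP-D3(BJ)/def2-SVP in the gas phase. Set against B3LYP-D3(BJ)/def2-SVP, ωB97X-D/def2-TZVP//B3LYP-D3(BJ)/def2-SVP raises the barrier, counted from the reactant at its lowest located minimum, by 5.7 kcal/mol, both in electronic energy in the gas phase. The other has a barrier in electronic energy above the reactant at its lowest located minimum at ωB97M-V/def2-TZVP//B3LYP-D3(BJ)/def2-SVP in the gas phase that comes to 34.4 kcal/mol, with a reaction energy of -18.4 kcal/mol in electronic energy between the separate, relaxed molecules of the two sides at ωB97M-V/def2-TZVP//B3LYP-D3(BJ)/def2-SVP in the gas phase. Set against B3LYP-D3(BJ)/def2-SVP, ωB97M-V/def2-TZVP//B3LYP-D3(BJ)/def2-SVP raises the barrier, counted from the reactant at its lowest located minimum, by 5.9 kcal/mol, both in electronic energy in the gas phase.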